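Look at the drawing with me: `c1(NC(COc2c(C(C)(C)C)c[c:7]c(c2)OC[CH:8]=[CH2:1])=O)ccc(O)cc1>>c1cc(NC(=O)COc2c(C(C)(C)C)c[c:7]3c(c2)OC[CH:8][CH2:1]3)ccc1O`. What sits around C7, the ring carbon that carries the radical? On one side stands a ring carbon bearing hydrogen; on the other, the ring carbon bearing the allyl oxygen. Beyond that oxygen come a methylene group, C8 and the terminal C1, and C8 and C1 share the double bond. The tert-butyl group and the side chain with the amide stand on two further ring carbons.

In kind, the step is an attack of an aryl radical on an allyl group that makes a six-membered ring.

Which bonds change? As drawn, one bond forms: C1-C7. C1-C8 becomes a single bond, and in the product the radical centre is C8. Count round the new ring in the product and you get six atoms, one of them oxygen.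

So what is open? How close do the two carbons come at the transition state, and how much has the double bond stretched there? The calculation yields C1-C7 of length 2.33 Å at the saddle and a C1-C8 distance of 1.35 Å at the saddle. For C1-C8, the structures on either side give a C1-C8 length of 1.32 Å in the path's first minimum and a C1-C8 distance of 1.48 Å at the product end. For the new bond, the computed product has C1-C7 at 1.51 Å at the path's product end.

How high is the climb, then? For the energies, values are gas-phase electronic energy, measured from the minimum on the reactant side. Behind both geometries and energies stands OrbMol v2, which is a neural network potential. The step has a barrier of 6.0 kcal/mol. And the overall balance? The step comes with a reaction energy that comes to -39.5 kcal/mol from the first minimum to the last. The path was followed from a single initial conformer. The potential approximates ωB97M-V with def2-TZVPD.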